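`O=C(C(=O)NC[C@@]12CCC[C@@H]1C[N:4](C2)CCC[CH2:2][Br:9])Nc1ccc(c(c1)F)Cl`

In the reactant, N4 is a tertiary amine nitrogen: two of its three carbon substituents are ring methylene groups of the bicyclic skeleton, and the third is a chain of four methylene groups. The terminal carbon of that chain is C2, which bears Br9, and three methylene groups separate C2 from N4. The two amide groups and the chlorofluorophenyl ring hang from the skeleton on a separate side chain, and none of these groups is bonded to N4 or C2. The reaction as drawn is `O=C(C(=O)NC[C@@]12CCC[C@@H]1C[N:4](C2)CCC[CH2:2][Br:9])Nc1ccc(c(c1)F)Cl>>O=C(C(NC[C@@]12C[N+:4]3(C[C@H]2CCC1)[CH2:2]CCC3)=O)Nc1ccc(Cl)c(F)c1.[Br-:9]`. As drawn, the step is a displacement of bromide by an amine of the same chain, which closes a ring. N4-C2 forms and C2-Br9 breaks in the same step. The product carries a new saturated ring of five atoms. In the product, N4 bears a formal positive charge and Br9 is bromide. How far apart do N4 and C2 stand at the saddle point, and how far apart do C2 and Br9? How high is the barrier, and where does the step finish?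

The reactant shows C2-Br9 at 1.95 Å at the reactant end. The saddle point has lengths of 1.99 Å for N4-C2 and 2.50 Å for C2-Br9 in the transition state. For the new ring bond, the optimised structures give an N4-C2 distance of 1.52 Å at the end of the path. Here, the Wiberg bond orders are those of GFN2-xTB. What do the two changing bonds carry at the saddle point? The computed structure has a bond order of 0.35 for N4-C2 at the saddle and a bond order of 0.54 for C2-Br9.

The neural network potential OrbMol v2 gave both geometries and energies. For the energies, the zero is the reactant-side minimum, in gas-phase electronic energy, unless said otherwise. How high is the climb? The calculation gives a barrier of 27.5 kcal/mol. Where does the step finish? The ring closure comes out with a reaction energy that comes to -1.5 kcal/mol from the first minimum to the last, the products staying together as an ion pair. The barrier belongs to one initial conformer. The potential approximates ωB97M-V/def2-TZVPD.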